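The question is how high the barrier of the step `C[CH:2]=[N+:8]=[N-:5].CC(C)(C)O/[CH:4]=[CH:9]/C>>CC(C)(C)O[C@@H:4]1[N:5]=[N:8][C@@H:2](C)[C@H:9]1C` is, and how that number shifts with the level of theory and the medium.

C2 carries a methyl group and one hydrogen and is bonded to N8, the central nitrogen of the diazo unit, which ends in N5. In the alkene, C4 carries the tert-butoxy group through its oxygen, and C9 carries a methyl group. C2-C9 and N5-C4 are the two bonds that form. C2-N8 and C9-C4 each drop to a single bond. The product `C[C@@H:9]1[C@H:2](C)[N:8]=[N:5][C@H:4]1OC(C)(C)C` is a five-membered ring of C2, N8, N5, C4 and C9, with N5 and N8 doubly bonded. As drawn, from left to right, this step is a 1,3-dipolar cycloaddition of a diazo compound to an alkene.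

The forecaster reasoned that the main interaction would be between the filled orbital of the diazo compound and the empty orbital of the alkene. It reasoned that the tert-butoxy group on C4 would raise that empty orbital and widen the gap. The forecaster concluded that the barrier should be moderate. The forecaster argued that trading two pi bonds for two sigma bonds should release much energy. It also thought that the diazo compound would give up an unfavourable charge-separated structure. The alkoxy group and the two methyl groups were thought by the forecaster to temper this slightly. A strongly negative reaction energy was expected.

To fix terms, unless something else is named, an energy here is an electronic energy at ωB97M-V/def2-TZVP on geometries from B3LYP-D3(BJ)/def2-SVP in the gas phase and a barrier is counted from the separated molecules. On that footing the saddle point lies at a barrier of 17.4 kcal/mol above the separated molecules, in electronic energy at ωB97M-V/def2-TZVP//B3LYP-D3(BJ)/def2-SVP in the gas phase. On the height of the climb, the blind forecast of 16.0 kcal/mol for the barrier in electronic energy above the separated molecules at ωB97M-V/def2-TZVP//B3LYP-D3(BJ)/def2-SVP in the gas phase came out 1.4 kcal/mol too low, which counts as a hit.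

Now the level of theory: one set of structures, the saddle point and the minima on both sides as optimised at B3LYP-D3(BJ)/def2-SVP, gives a barrier in electronic energy above the separated molecules in the gas phase of 13.6 kcal/mol at B3LYP-D3(BJ)/def2-SVP, 15.7 kcal/mol at M06-2X/6-31G(d), 15.2 kcal/mol at PBE0-D3(BJ)/def2-TZVP, 16.8 kcal/mol at ωB97X-D/6-311+G(d,p) and 17.4 kcal/mol at ωB97M-V/def2-TZVP. Each of the other levels can be set against the one that made the geometries. Going from B3LYP-D3(BJ)/def2-SVP to M06-2X/6-31G(d)//B3LYP-D3(BJ)/def2-SVP, in electronic energy in the gas phase, raises the barrier, counted from the separated molecules, by 2.1 kcal/mol. Likewise, going from B3LYP-D3(BJ)/def2-SVP to PBE0-D3(BJ)/def2-TZVP//B3LYP-D3(BJ)/def2-SVP, in electronic energy in the gas phase, raises the barrier, counted from the separated molecules, by 1.6 kcal/mol. In the same comparison, going from B3LYP-D3(BJ)/def2-SVP to ωB97X-D/6-311+G(d,p)//B3LYP-D3(BJ)/def2-SVP, in electronic energy in the gas phase, raises the barrier, counted from the separated molecules, by 3.2 kcal/mol.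

The medium comes last, in four continuum treatments. The barrier, counted from the separated molecules, rises by 1.4 kcal/mol on the way from the gas phase into a conductor-like polarizable continuum model of acetonitrile, at B3LYP-D3(BJ)/def2-SVP, in electronic energy. Next, the barrier, counted from the separated molecules, moves by 0.7 kcal/mol on the way from the gas phase into the SMD (solvation model based on density) continuum model of acetonitrile, at B3LYP-D3(BJ)/def2-SVP, in electronic energy: the two values count as about the same. Then, the barrier, counted from the separated molecules, moves by 0.8 kcal/mol on the way from the gas phase into a conductor-like polarizable continuum model of toluene, at B3LYP-D3(BJ)/def2-SVP, in electronic energy: the two values count as about the same. Finally, the barrier, counted from the separated molecules, moves by 0.3 kcal/mol on the way from the gas phase into the SMD (solvation model based on density) continuum model of toluene, at B3LYP-D3(BJ)/def2-SVP, in electronic energy: the two values count as about the same.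

What remains is where the step leads. The path ends with a reaction energy that comes to -35.5 kcal/mol between the minima at the two ends of the path, in electronic energy at ωB97M-V/def2-TZVP//B3LYP-D3(BJ)/def2-SVP in the gas phase. The calculation also shows a reaction energy that comes to -26.5 kcal/mol between the minima at the two ends of the path, in electronic energy at B3LYP-D3(BJ)/def2-SVP in the gas phase. It further yields a reaction energy that comes to -41.2 kcal/mol between the separate, relaxed molecules of the two sides, in electronic energy at ωB97M-V/def2-TZVP//B3LYP-D3(BJ)/def2-SVP in the gas phase. The blind forecast of -38.0 kcal/mol for the reaction energy in electronic energy between the separate, relaxed molecules of the two sides at ωB97M-V/def2-TZVP//B3LYP-D3(BJ)/def2-SVP in the gas phase came out 3.2 kcal/mol too high.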